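Bonds to make, bonds to break: I read them off `C1CCCCN1c1c[c:6]([Cl:8])nc(SCc2ccccc2)n1.[NH:2]1CCCC1>>[Cl-:8].C1CN(CCC1)c1c[c:6]([NH+:2]2CCCC2)nc(SCc2ccccc2)n1`. C6-N2 forms. Cl8-C6 breaks. C6 is a carbon of a six-membered ring that holds two nitrogens, and it bears Cl8. The carbon between those two ring nitrogens carries a sulfur with a benzyl group on it. Another ring carbon carries a saturated six-membered ring, bound through that ring's nitrogen. N2 is the nitrogen of the pyrrolidine, a ring of five atoms, and it bears one hydrogen. In the products N2 keeps that hydrogen and has a positive formal charge, and Cl8 stands alone as chloride.

The step is an attack of a neutral amine at a chlorine-bearing heteroaryl carbon.

Now I want a number for this step. How high does the barrier lie? Which kind of energy do I quote? From which zero do I count? I take these one at a time.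

I fix my terms: gas-phase electronic energy is meant, counted from the isolated molecules, where nothing else is named. A neural network potential named OrbMol v2 gave the structures and energies. The computation finds a barrier of 13.3 kcal/mol in electronic energy above the isolated molecules. I commit to that number and move on. One starting conformer stands behind the barrier.

Now the kind of energy. What changes when I leave the bare electronic energy? I have one stop here: free energy, with the low modes treated after Grimme. That treatment places each vibration between an oscillator and a free rotor, the softer the vibration, the closer to the rotor. Free energy (298 K and 1 atm, low modes treated after Grimme) in place of electronic energy lifts the barrier measured from the separated molecules by 15.1 kcal/mol. I write that down as a barrier of 28.4 kcal/mol in free energy above the separate molecules.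

Next, the zero. From where is the barrier counted? Two partners offer two answers. The electronic barrier is 5.7 kcal/mol higher from the partners' complex than from the separated molecules. In full, I have a barrier of 19.0 kcal/mol in electronic energy above the complex of the two partners. For free energy, I have a barrier of 21.5 kcal/mol in free energy above the complex of the two partners.

One question remains: where does the step lead? The computation gives a -19.6 kcal/mol reaction energy in electronic energy from start to end of the path, where the products lie together as an ion pair (a count that starts at the reactant complex). The potential was built to copy ωB97M-V in def2-TZVPD. The energy of the saddle point was lowered by three tenths of a kcal/mol, to match DFT on like steps.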